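Step to keep straight for later. The ring of `COc1ncc[c:6](=[O:9])[nH:1]1` has six atoms, four carbons and two nitrogens. C6 carries O9, drawn double-bonded and outside the ring, and N1, the ring neighbour of C6, carries H1. The other ring neighbour of N1 is the carbon that bears the methoxy group, and that carbon is bonded to the second ring nitrogen. The other partner is one water molecule, `[OH2:4]`, with O4 as its oxygen and H4 as one of its hydrogens. The whole step as drawn is `COc1ncc[c:6](=[O:9])[nH:1]1.[OH2:4]>>COc1ncc[c:6]([OH:9])[n:1]1.[OH2:4]`.

Reading across the arrow, H1 goes from N1 to O4 and H4 goes from O4 to O9. So two bonds form, H1-O4 and O9-H4, and two break, H1-N1 and O4-H4. C6-O9 drops to a single bond, and O9 ends up as a hydroxyl group on C6 in `COc1ncc[c:6]([OH:9])[n:1]1`. N1 keeps its place in the ring and has lost its hydrogen. O4 ends as the oxygen of a water molecule again, `[OH2:4]`, holding the former H1 where it held H4.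

As drawn, from left to right, this step is a tautomerisation by a 1,3-proton shift over one relay molecule.

For the numbers that come next, energies are given in electronic energy at B3LYP-D3(BJ)/ma-def2-SVP (with p functions on hydrogen) in a conductor-like polarizable continuum model of water and a barrier is counted from the complex of the two partners, unless something else is named; the geometries were optimised in that medium too. By bond order is meant the Wiberg bond order in the IAO basis, by charge the IAO charge.

Atoms to watch along the path are H1, between N1 and O4, and H4, between O4 and O9. At 4% of the stretch of the path in which the bonds change, the electronic energy at B3LYP-D3(BJ)/ma-def2-SVP (with p functions on hydrogen) in a conductor-like polarizable continuum model of water is 1.5 kcal/mol above the complex of the two partners, with H1-O4 at 1.74 Å (bond order 0.10), O9-H4 at 1.69 Å (0.13), H1-N1 at 1.04 Å (0.77), O4-H4 at 0.99 Å (0.74). The path runs in one stage.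

Where does the transition state lie? The transition state is reached at 53% of the stretch of the path in which the bonds change. And how far have the four forming and breaking bonds come there? The four forming and breaking bonds have made 50% of their change in bond order at the transition state, on average: by that measure (under 40% early, over 60% late) it is central; where it lies on the way, in per cent of the stretch, is another measure. How high is that point? The climb comes out as a 15.3 kcal/mol barrier above the complex of the two partners, in electronic energy at B3LYP-D3(BJ)/ma-def2-SVP (with p functions on hydrogen) in a conductor-like polarizable continuum model of water. Beside it stands a 16.2 kcal/mol barrier above the complex of the two partners, in electronic energy at ωB97M-V/def2-TZVP//B3LYP-D3(BJ)/ma-def2-SVP (with p functions on hydrogen) in a conductor-like polarizable continuum model of water.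

Do the two bonds on H4 change together or one after the other? Along the path O9-H4 and O4-H4 change together. Where do the two bonds on H1 reach their midpoints? H1-O4 reaches half of its change at 48% of the stretch of the path in which the bonds change, and H1-N1 reaches half of its change at 49% of that stretch. Which of the two bonds on O4 has come further at the transition state? At the transition state, H1-O4 is further along than O4-H4. And how do H1-N1 and O9-H4 stand against each other there? At the transition state, O9-H4 is less advanced than H1-N1.

Then back to H1 and H4. At 97% of the stretch of the path in which the bonds change, the electronic energy at B3LYP-D3(BJ)/ma-def2-SVP (with p functions on hydrogen) in a conductor-like polarizable continuum model of water is 5.4 kcal/mol above the complex of the two partners, with H1-O4 at 0.99 Å (bond order 0.72), O9-H4 at 1.00 Å (0.69), H1-N1 at 1.74 Å (0.15), O4-H4 at 1.63 Å (0.16). The calculation gives a reaction energy of 4.5 kcal/mol between the minima at the two ends of the path, in electronic energy at B3LYP-D3(BJ)/ma-def2-SVP (with p functions on hydrogen) in a conductor-like polarizable continuum model of water.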